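How do I read this step from its structures, and what becomes of its barrier?

Start with the groups on the drawing: `C[Si](C)(C)[C:6]1=[C:7](C)[CH2:9][C:8](=[O:2])[CH2:5]1>>C[Si](C)(C)[C:6]([C:7](C)=[CH2:9])=[CH2:5].[C-:8]#[O+:2]`. As drawn, from left to right, this step is a cheletropic loss of carbon monoxide from a cyclic ketone to a diene. The reactant is a five-membered ring ketone. C6 carries a trimethylsilyl group and C7 carries a methyl group, and a ring double bond joins these two carbons. C8 is the carbonyl carbon, double-bonded to O2, and its two ring neighbours, C5 and C9, are methylene carbons. Two bonds break, C5-C8 and C9-C8, and these are the two ring bonds of the carbonyl carbon. C8 departs with O2 as carbon monoxide, a separate molecule drawn with a negative formal charge on C8 and a positive formal charge on O2. C8-O2, a double bond in the ketone, is drawn as a triple bond in carbon monoxide. C5-C6 rises to a double bond, as does C7-C9. C6-C7 drops to a single bond. In the diene, C5 and C9 are the terminal carbons, and C6 and C7 are the inner ones.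

The zero of every barrier is the reactant at its lowest located minimum; every barrier here is an electronic energy at B3LYP-D3(BJ)/def2-SVP; the geometries are those optimised in the gas phase, and a solvent model enters by single-point energies on them. This step's barrier stands at 58.1 kcal/mol in a conductor-like polarizable continuum model of acetonitrile and at 59.9 kcal/mol in the SMD (solvation model based on density) continuum model of acetonitrile: a change of +1.8 kcal/mol. Among the steps counted for the class, 453 in all, this change of model moves the barrier by +1.3 kcal/mol in the median; +1.0 kcal/mol to +2.1 kcal/mol covers eight of ten steps; this step belongs to those counted and lies within that span. For a further step that belongs to this class, the class's rule gives that step's barrier in the SMD model of acetonitrile as the one in the conductor-like model of acetonitrile plus 1.3 kcal/mol; the margin that goes with the estimate is 0.8 kcal/mol (so far does the span reach from its median); the margin speaks of the shift alone and leaves open whether either model is right; more than half of the median shift is margin here (0.8 kcal/mol of 1.3 kcal/mol): the direction carries to a further step, the size much less so. Worked through for this step, 58.1 kcal/mol plus 1.3 kcal/mol equals 59.4 kcal/mol; the barrier computed in the SMD model of acetonitrile is 59.9 kcal/mol; the gap, 0.5 kcal/mol, lies inside the margin; without the 1.3 kcal/mol of the rule the gap is 1.8 kcal/mol.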